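Which bonds have to change in `C[C:1]1=[C:8](c2ccco2)[CH2:3]C[CH2:5]1>>C[C:1]1=[CH:5]C[CH:3]=[C:8]1c1ccco1.[H][H]`? H3-H5 has to form, and H3-C3 and C5-H5 have to break. As drawn, from left to right, this step is a loss of dihydrogen from a five-membered ring (a 1,4-elimination across the ring).

What has to be known about the structures? The ring of the reactant holds five carbon atoms. H3 is bonded to C3, which stands next to C8, and C8 carries the furan ring. H5 is bonded to C5, which stands next to C1, and C1 carries the methyl group. One methylene carbon links C3 with C5. In the drawn product, C3-C8 rises to a double bond and C1-C5 rises to a double bond, while C8-C1 drops to a single bond.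

A barrier quoted alone leaves open which level stands behind it. The saddle point and the minima on both sides were optimised at B3LYP-D3(BJ)/def2-SVP, and every other level here is a single point on those geometries. Three things are open. How high is the barrier at the geometry's own level? What does each of the other levels give? And how far does each of them stand from the geometry's own value?

For the energies, the level is B3LYP-D3(BJ)/def2-SVP in the gas phase, the energies are given in electronic energy and a barrier is counted from the reactant at its lowest located minimum, unless something else is named. The step carries a 62.3 kcal/mol barrier above the reactant at its lowest located minimum, in electronic energy at B3LYP-D3(BJ)/def2-SVP in the gas phase. What comes out when the level is changed and the basis set is kept? The calculation arrives at a 64.4 kcal/mol barrier above the reactant at its lowest located minimum, in electronic energy at B3LYP/def2-SVP//B3LYP-D3(BJ)/def2-SVP in the gas phase. Another basis set brings a 65.0 kcal/mol barrier above the reactant at its lowest located minimum, in electronic energy at B3LYP-D3(BJ)/6-31G(d)//B3LYP-D3(BJ)/def2-SVP in the gas phase. A third basis set brings a 62.6 kcal/mol barrier above the reactant at its lowest located minimum, in electronic energy at B3LYP-D3(BJ)/def2-TZVP//B3LYP-D3(BJ)/def2-SVP in the gas phase. A final level changes the functional on that third basis set and yields a 67.8 kcal/mol barrier above the reactant at its lowest located minimum, in electronic energy at ωB97X-D/def2-TZVP//B3LYP-D3(BJ)/def2-SVP in the gas phase.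

What separates the two ends of the step, with dihydrogen gone off as a molecule of its own? The geometry's own level has a 33.9 kcal/mol reaction energy between the separate, relaxed molecules of the two sides, in electronic energy at B3LYP-D3(BJ)/def2-SVP in the gas phase. The single points, in the order used for the barriers, open with a 32.6 kcal/mol reaction energy between the separate, relaxed molecules of the two sides, in electronic energy at B3LYP/def2-SVP//B3LYP-D3(BJ)/def2-SVP in the gas phase. Then comes a 34.4 kcal/mol reaction energy between the separate, relaxed molecules of the two sides, in electronic energy at B3LYP-D3(BJ)/6-31G(d)//B3LYP-D3(BJ)/def2-SVP in the gas phase. The third basis set has a 30.9 kcal/mol reaction energy between the separate, relaxed molecules of the two sides, in electronic energy at B3LYP-D3(BJ)/def2-TZVP//B3LYP-D3(BJ)/def2-SVP in the gas phase. The final level has a 34.6 kcal/mol reaction energy between the separate, relaxed molecules of the two sides, in electronic energy at ωB97X-D/def2-TZVP//B3LYP-D3(BJ)/def2-SVP in the gas phase.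

Now the distance of each barrier from the geometry's own value, level by level, in that order. Set against B3LYP-D3(BJ)/def2-SVP, B3LYP/def2-SVP//B3LYP-D3(BJ)/def2-SVP raises the barrier, counted from the reactant at its lowest located minimum, by 2.1 kcal/mol; both barriers are in electronic energy in the gas phase. Turning to the second basis set, set against B3LYP-D3(BJ)/def2-SVP, B3LYP-D3(BJ)/6-31G(d)//B3LYP-D3(BJ)/def2-SVP raises the barrier, counted from the reactant at its lowest located minimum, by 2.7 kcal/mol; both barriers are in electronic energy in the gas phase. For the third basis set, set against B3LYP-D3(BJ)/def2-SVP, B3LYP-D3(BJ)/def2-TZVP//B3LYP-D3(BJ)/def2-SVP moves the barrier, counted from the reactant at its lowest located minimum, by 0.3 kcal/mol: the two values count as about the same; both barriers are in electronic energy in the gas phase. The final question concerns the change of functional, and here, set against B3LYP-D3(BJ)/def2-SVP, ωB97X-D/def2-TZVP//B3LYP-D3(BJ)/def2-SVP raises the barrier, counted from the reactant at its lowest located minimum, by 5.5 kcal/mol; both barriers are in electronic energy in the gas phase.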